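`N#Cc1cccc(-c2cc[n:3][c:5]([N:8]=[N+:1]=[N-:4])c2)c1`

We start on the left of the board, with a pyridine ring. C5 carries the azide chain through N8, with N1 and N4 running on from it, and the ring nitrogen N3 stands directly beside C5. The cyanophenyl group sits on the ring carbon opposite N3, and its cyano group stands meta on the phenyl ring.

Here is the whole step: `N#Cc1cccc(-c2cc[n:3][c:5]([N:8]=[N+:1]=[N-:4])c2)c1>>N#Cc1cccc(-c2cc[n:3]3[c:5](c2)[n:8][n:1][n:4]3)c1`

The step drawn here, read from left to right, is an azide-tetrazole ring closure.

Reading the two sides, we see that N3-N4 is the new bond. The product carries a five-membered ring fused to the pyridine.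

From the structures one would expect the lone pair of N3 to attack N4 during a bending of the azide. The forecaster judged that bending to be the main cost. The forecaster reasoned that the cyano group would slightly lower the nucleophilicity of N3. That should push the barrier up a little and leave the reaction energy less favourable than for the plain parent. The forecaster concluded that the gain in the tetrazole and the losses in azide and pyridine should nearly cancel. The reaction should then be close to thermoneutral and slightly downhill.

Before any energy goes on the board, we fix our terms: the level is ωB97M-V/def2-TZVP//B3LYP-D3(BJ)/def2-SVP in the gas phase and the energies are given in electronic energy, unless something else is named; a barrier is counted from the reactant at its lowest located minimum.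

The calculation puts the climb to the saddle point at a 20.3 kcal/mol barrier in electronic energy above the reactant at its lowest located minimum at ωB97M-V/def2-TZVP//B3LYP-D3(BJ)/def2-SVP in the gas phase.

On the height of that saddle point, the blind forecast of 24.0 kcal/mol for the barrier in electronic energy above the reactant at its lowest located minimum at ωB97M-V/def2-TZVP//B3LYP-D3(BJ)/def2-SVP in the gas phase lies 3.7 kcal/mol over the calculated value.

Now we change the kind of energy and keep the saddle point. With the vibrational ground state included, we write a 19.8 kcal/mol barrier in electronic energy with zero-point energy above the reactant at its lowest located minimum at ωB97M-V/def2-TZVP//B3LYP-D3(BJ)/def2-SVP in the gas phase. On the geometry's own footing, going from electronic energy to electronic energy with zero-point energy at B3LYP-D3(BJ)/def2-SVP in the gas phase moves the barrier, counted from the reactant at its lowest located minimum, by 0.5 kcal/mol, which counts as about the same.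

Next on the board comes a 19.2 kcal/mol barrier in enthalpy above the reactant at its lowest located minimum at ωB97M-V/def2-TZVP//B3LYP-D3(BJ)/def2-SVP in the gas phase. The matching step at the geometry's own level reads differently in size from the zero-point shift: going from electronic energy to enthalpy at B3LYP-D3(BJ)/def2-SVP in the gas phase lowers the barrier, counted from the reactant at its lowest located minimum, by 1.1 kcal/mol.

Moving on to free energy, we have a 20.6 kcal/mol barrier in free energy (harmonic, 1 atm) above the reactant at its lowest located minimum at ωB97M-V/def2-TZVP//B3LYP-D3(BJ)/def2-SVP in the gas phase. Treating the low modes separately, we write a 20.4 kcal/mol barrier in free energy (low modes after Grimme, 1 atm) above the reactant at its lowest located minimum at ωB97M-V/def2-TZVP//B3LYP-D3(BJ)/def2-SVP in the gas phase.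

The standard state names the reference concentration at which every dissolved species enters a free energy. Taking that reference, we arrive at a 20.6 kcal/mol barrier in free energy (harmonic, 1 M) above the reactant at its lowest located minimum at ωB97M-V/def2-TZVP//B3LYP-D3(BJ)/def2-SVP in the gas phase. The low-mode treatment on the same reference gives a 20.4 kcal/mol barrier in free energy (low modes after Grimme, 1 M) above the reactant at its lowest located minimum at ωB97M-V/def2-TZVP//B3LYP-D3(BJ)/def2-SVP in the gas phase.

Now we hold the geometries fixed and vary the method: the barrier in electronic energy above the reactant at its lowest located minimum in the gas phase, always with the saddle point and the minima on both sides as optimised at B3LYP-D3(BJ)/def2-SVP, comes to 20.8 kcal/mol at B3LYP-D3(BJ)/def2-SVP, 21.4 kcal/mol at M06-2X/6-31G(d), 20.2 kcal/mol at PBE0-D3(BJ)/def2-TZVP, 22.1 kcal/mol at ωB97X-D/def2-TZVP and 20.3 kcal/mol at ωB97M-V/def2-TZVP. Taking each against the starting point, going from B3LYP-D3(BJ)/def2-SVP to M06-2X/6-31G(d)//B3LYP-D3(BJ)/def2-SVP, in electronic energy in the gas phase, moves the barrier, counted from the reactant at its lowest located minimum, by 0.6 kcal/mol, which counts as about the same. In the same way, going from B3LYP-D3(BJ)/def2-SVP to PBE0-D3(BJ)/def2-TZVP//B3LYP-D3(BJ)/def2-SVP, in electronic energy in the gas phase, moves the barrier, counted from the reactant at its lowest located minimum, by 0.6 kcal/mol, which counts as about the same. Finally, going from B3LYP-D3(BJ)/def2-SVP to ωB97X-D/def2-TZVP//B3LYP-D3(BJ)/def2-SVP, in electronic energy in the gas phase, raises the barrier, counted from the reactant at its lowest located minimum, by 1.3 kcal/mol.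

Where does the step lead? We write down a reaction energy in electronic energy between the minima at the two ends of the path at ωB97M-V/def2-TZVP//B3LYP-D3(BJ)/def2-SVP in the gas phase that comes to -3.7 kcal/mol. Beside it we put a reaction energy in electronic energy between the minima at the two ends of the path at B3LYP-D3(BJ)/def2-SVP in the gas phase that comes to 1.8 kcal/mol. We also note a reaction energy in electronic energy between the separate, relaxed molecules of the two sides at ωB97M-V/def2-TZVP//B3LYP-D3(BJ)/def2-SVP in the gas phase that comes to -3.7 kcal/mol.

The blind forecast of -1.0 kcal/mol for the reaction energy in electronic energy between the separate, relaxed molecules of the two sides at ωB97M-V/def2-TZVP//B3LYP-D3(BJ)/def2-SVP in the gas phase lies 2.7 kcal/mol over the calculated value.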